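`COc1cccc(C[S:4][O:1][CH2:6][C:2]#[CH:7])c1`

C7-S4 forms and C6-O1 breaks in `COc1cccc(C[S:4][O:1][CH2:6][C:2]#[CH:7])c1>>COc1cccc(C[S@@:4]([CH:7]=[C:2]=[CH2:6])=[O:1])c1`.

As drawn, from left to right, this step is a [2,3]-sigmatropic rearrangement of a propargylic sulfenate to an allenyl sulfoxide.

What stands at the reacting atoms in the reactant? S4 is a divalent sulfur with two single bonds, one to O1 and one to a benzylic methylene carbon. O1 is bonded to S4 and C6. C6 is a methylene carbon bonded to C2, and C2 is joined by a triple bond to C7, the terminal alkyne carbon, which bears one hydrogen.

What lies beyond those atoms? The benzylic methylene carbon is attached to a benzene ring of six carbons, and a methoxy group stands meta to it on that ring. No bond in this part of the molecule changes between the two structures.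

Which atoms take part in the change? S4, O1, C6, C2 and C7 are the reacting atoms, and at the saddle point they form a ring of five atoms.

What is new in the product? C2-C6 rises to a double bond, and C7-C2, a triple bond in the reactant, is a double bond here, so C7, C2 and C6 make an allene with C2 at its centre. O1-S4 rises to a double bond, and O1 now bears S4 alone. S4 bears O1, the benzylic carbon and C7, and is drawn with one configuration. C7 keeps its hydrogen, and C6 is the terminal methylene of the allene.

Both barriers are electronic energies in the gas phase, counted from the reactant at its lowest located minimum, on geometries from B3LYP-D3(BJ)/def2-SVP.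

The barrier of this step: 21.4 kcal/mol at B3LYP-D3(BJ)/def2-SVP; 23.5 kcal/mol at ωB97M-V/def2-TZVP; the move, +2.1 kcal/mol.

Among the 65 steps of its class computed alike the median move is +1.4 kcal/mol; between 0.0 kcal/mol and +2.8 kcal/mol lie eight of ten: this step lies inside that span.

What to allow for on a next step of this class computed alike: 1.4 kcal/mol around the barrier at B3LYP-D3(BJ)/def2-SVP with the class's median added, as in eight of ten or more of these steps.

For this step too the sum came within the allowance: 22.8 kcal/mol, 0.7 kcal/mol from its barrier at ωB97M-V/def2-TZVP; taken as it is, the barrier at B3LYP-D3(BJ)/def2-SVP misses that at ωB97M-V/def2-TZVP by 2.1 kcal/mol; this step is itself among the 65 steps counted.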